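Take the reaction as drawn and read off what sits on the atoms that react: `C[C:8]1=[CH:1][CH:5]=[CH:3]C1.FC(F)(F)[CH:6]=[O:2]>>C[C@@:8]12C[C@@H:3]([CH:5]=[CH:1]1)[C@H:6](C(F)(F)F)[O:2]2`. As drawn, from left to right, this step is a hetero-Diels-Alder reaction of a diene with a heterodienophile.

What is the diene? It is a methylcyclopentadiene, a five-membered carbon ring with the double bonds C8-C1 and C3-C5 and one ring methylene carbon. And the heterodienophile? It is trifluoroacetaldehyde, with its double bond C6-O2. Which groups stand at the reacting atoms? At one end of the diene, C8 bears the methyl group and is bonded to the ring methylene. At the other end, C3 bears a hydrogen and is bonded to that same methylene. In the aldehyde, C6 bears a hydrogen and the trifluoromethyl group, while O2 bears no substituent.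

Which bonds change? Two bonds form: C3-C6 and C8-O2. C3-C5 drops to a single bond, C1-C8 drops to a single bond, and C6-O2 drops to a single bond. C5-C1 rises to a double bond. What is new in the product? It is a bridged bicycle, with the methylene carbon linking the bridgeheads C3 and C8. C8 now bears the methyl group and O2, and C6 bears its hydrogen, the trifluoromethyl group, C3 and O2.

The two barriers told here count from the separated molecules; in this class two molecules meet at the saddle point; all at B3LYP-D3(BJ)/def2-SVP, geometries and harmonic frequencies too, as ideal gases at 298.15 K and 1 atm each. The path computed for this step runs through the exo saddle point, though the endo one is lower in energy. From electronic to Gibbs free energy a barrier adds three changes: zero-point energy, thermal enthalpy, and entropy times minus the temperature. This step's barrier: 4.1 kcal/mol in electronic energy, 19.8 kcal/mol in free energy; the correction is +15.7 kcal/mol. +14.4 kcal/mol is the entropy term by itself: where two molecules moved and turned freely, one unit does so at the saddle point, and the rest has become vibration. +15.1 kcal/mol is the median correction over 630 of the class's steps, and +14.2 kcal/mol to +15.9 kcal/mol holds four in five of them; the step told here lies inside that range. An estimate for a further step of the class: its electronic barrier and 15.1 kcal/mol on top, give or take 0.9 kcal/mol; at least four counted steps in five bear that out. Applied here the rule yields 19.2 kcal/mol, the calculation 19.8 kcal/mol; that leaves 0.6 kcal/mol, which is inside the margin.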